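Start with the reactant, `C[O:5][C:8](C)(CO)[N:4]=[C:1]=N`, and ask only what the drawing shows. C8 is a saturated carbon with four different neighbours: a methyl group, a hydroxymethyl group, the methoxy oxygen O5 and the nitrogen N4. N4 is doubly bonded to C1, and C1 carries a second double bond to a terminal nitrogen that bears one hydrogen. O5 and C1 are both reached from C8, O5 directly and C1 through N4, yet they are not bonded to each other.

Now the product, `[H]/N=[C:1](\[N:4]=[C:8](/C)CO)[O:5]C`. The methoxy group stands on C1. C1-O5 forms, C8-O5 breaks, C1-N4 drops to a single bond and C8-N4 rises to a double bond. The methyl and hydroxymethyl groups stay on C8, and the terminal nitrogen keeps its hydrogen and its double bond to C1. The step is a shift of the methoxy group from C8 to C1 across N4. At the saddle point the reacting atoms C1, N4, C8 and O5 form a ring of four atoms.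

What has to be known before any energy is quoted? The convention: the level is B3LYP-D3(BJ)/def2-SVP in the gas phase and the energies are given in electronic energy, unless something else is named; a barrier is counted from the minimum at the reactant end of the path.

How high is the barrier where the geometries were found? For this methoxy shift the calculation finds a barrier of 43.2 kcal/mol in electronic energy above the minimum at the reactant end of the path at B3LYP-D3(BJ)/def2-SVP in the gas phase. And where does the product minimum lie? The same calculation yields a reaction energy of -4.1 kcal/mol in electronic energy between the minima at the two ends of the path at B3LYP-D3(BJ)/def2-SVP in the gas phase.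

A sceptic asks next what that number is worth once the level is changed while the optimised saddle point and the minima on both sides are kept. How far does the answer depend on that choice?

Take the next level by name. The single points give a barrier of 45.7 kcal/mol in electronic energy above the minimum at the reactant end of the path at M06-2X/def2-TZVP//B3LYP-D3(BJ)/def2-SVP in the gas phase. As for the difference, going from B3LYP-D3(BJ)/def2-SVP to M06-2X/def2-TZVP//B3LYP-D3(BJ)/def2-SVP, in electronic energy in the gas phase, raises the barrier, counted from the minimum at the reactant end of the path, by 2.6 kcal/mol. The two ends of the path are separated here by a reaction energy of -3.8 kcal/mol in electronic energy between the minima at the two ends of the path at M06-2X/def2-TZVP//B3LYP-D3(BJ)/def2-SVP in the gas phase.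

Then the third level, with the same questions. The shift of the methoxy group comes out with a barrier of 42.0 kcal/mol in electronic energy above the minimum at the reactant end of the path at ωB97M-V/def2-TZVP//B3LYP-D3(BJ)/def2-SVP in the gas phase. Against the starting level, going from B3LYP-D3(BJ)/def2-SVP to ωB97M-V/def2-TZVP//B3LYP-D3(BJ)/def2-SVP, in electronic energy in the gas phase, lowers the barrier, counted from the minimum at the reactant end of the path, by 1.2 kcal/mol. For the product end the single points return a reaction energy of -5.6 kcal/mol in electronic energy between the minima at the two ends of the path at ωB97M-V/def2-TZVP//B3LYP-D3(BJ)/def2-SVP in the gas phase.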